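The reactant side holds one molecule, a carbon that bears two hydroxyl groups, an amino group and a vinyl group, and the product side carries the amino group on the far end of the old vinyl unit: `O[C:4](O)([CH:2]=[CH2:7])[NH2:5]>>O[C:4](O)=[CH:2][CH2:7][NH2:5]`. As drawn, N5-C7 forms and C4-N5 breaks, and the reacting atoms close a ring of four atoms at the transition state.

Reactant end of the path, transition state, product end: in that order, the labelled atoms' IAO charges, at B3LYP-D3(BJ)/def2-SVP, in e: C7 -0.28, -0.15, -0.12; C2 -0.17, -0.29, -0.31; C4 0.49, 0.50, 0.40; N5 -0.54, -0.72, -0.55.

N5 is the nitrogen of the amino group, bonded to the diol carbon on the reactant side and to a methylene carbon on the product side. The calculation finds that of the three places it is at the transition state that N5 is most negative: by 0.18 e against the reactant end of the path, by 0.17 e against the product end.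

C7 is the terminal methylene carbon of the vinyl group, the atom that receives the amino nitrogen. In the computed charges, among the labelled atoms C7 has become more positive by 0.13 e on the way to the transition state, more than any other.

Signs left aside, there is more charge on the labelled atoms at the transition state than at the reactant end of the path or at the product end.

Once more in the order reactant end of the path, transition state, product end, the bonds that change have these Wiberg orders (IAO basis, at B3LYP-D3(BJ)/def2-SVP): N5-C7 0.01, 0.45, 1.01; C4-N5 1.03, 0.36, 0.02; C2-C7 1.97, 1.51, 1.02; C4-C2 0.96, 1.24, 1.70.

C4-N5 is the bond from the diol carbon to the amino nitrogen, and N5-C7 joins that nitrogen to the methylene end. At the saddle point, among the bonds that form or break the one furthest along at the transition state is C4-N5, which breaks, at 66% of its change in bond order; the one least far along is N5-C7, which forms, at 44%.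

Reactant end of the path, transition state, product end: in that order, the sum of the Wiberg orders of the changing bonds that end at one atom: N5 (N5-C7 and C4-N5): 1.04, 0.81, 1.03, the transition state's the lowest of the three; C7 (N5-C7 and C2-C7): 1.98, 1.96, 2.03, all three within 0.10 of each other.

Where a labelled atom with two or more changing bonds is more negative at the transition state than at either end of the path, the sum of these bonds' orders is lowest at the transition state, by 0.10 or more against both ends, in 95 of every 100 such atoms in the steps computed for this set as this one was, neither lowest nor highest by that much in 5, and highest in 0; N5 belongs to the 95 with the lowest sum at the transition state.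

For the passage of the amino group from C4 to C7 through the ring of four atoms, the optimised structures yield a barrier of 73.3 kcal/mol in electronic energy above the minimum at the reactant end of the path at ωB97M-V/def2-TZVP//B3LYP-D3(BJ)/def2-SVP in the gas phase.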